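`c1coc([S@@:4]([S:9][CH3:2])=[O:5])n1>>[CH2:2]=[S:9].c1coc([S:4][OH:5])n1`

`Brc1ccc([S@:4]([S:9][CH3:2])=[O:5])cc1>>[CH2:2]=[S:9].Brc1ccc([S:4][OH:5])cc1`

Taken from left to right as drawn, the one reaction is a syn elimination of a thiosulfinate over five centres, giving a thiocarbonyl compound and a sulfenic acid and so is the other.

In the oxazol-2-yl member and the 4-bromophenyl member alike, the named atoms are the same. On the left-hand side stands one molecule: S4 carries O5 and S9, and S9 carries the methyl carbon C2, with H2 among its hydrogens. On the right-hand side stand two molecules: a thiocarbonyl compound made up of C2 and S9, and a sulfenic acid in which S4 is joined to O5 and O5 to the former H2. The right-hand side has the H2-O5 bond, which the left-hand side lacks. Gone from it are H2-C2 and S9-S4. C2-S9 rises to a double bond. S4-O5 is drawn double on the left-hand side and single on the right-hand side. The one group that is changed is the ring on S4: an oxazol-2-yl group in the one member, a 4-bromophenyl group in the other. On each side that group sits directly on S4, an atom whose bonds change. The oxazol-2-yl group is a five-membered ring of three carbons, one oxygen and one nitrogen, bonded to S4 through the carbon between oxygen and nitrogen. The 4-bromophenyl group is a six-membered ring of carbons, with the bromine para to the carbon bonded to S4.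

At neither level is a structure relaxed again: reactants and products stand as optimised at B3LYP-D3(BJ)/def2-SVP; either member's reaction energy is a difference between the separate, relaxed molecules of the two sides: right-hand side less left-hand side; the reaction energies compared are electronic ones, for the gas phase; reaction energies are ranked with their signs, the more negative being the lower, and not ranked at 1.0 kcal/mol or less apart.

At B3LYP/def2-SVP, 8.6 kcal/mol is computed as the reaction energy of the oxazol-2-yl member, 13.8 kcal/mol as that of the 4-bromophenyl member; the oxazol-2-yl member's reaction energy is the lower of the two, by 5.2 kcal/mol.

At B3LYP-D3(BJ)/def2-SVP the reaction energy of the oxazol-2-yl member is 14.5 kcal/mol and that of the 4-bromophenyl member 20.7 kcal/mol: the oxazol-2-yl member is lower in reaction energy by 6.2 kcal/mol.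

Run the 4-bromophenyl member's reaction forwards and the oxazol-2-yl member's backwards, on paper: the energy of that exchange is the 4-bromophenyl member's reaction energy less the oxazol-2-yl member's.

Putting B3LYP-D3(BJ)/def2-SVP in place of B3LYP/def2-SVP shifts the oxazol-2-yl member's reaction energy by +5.9 kcal/mol and the 4-bromophenyl member's by +6.9 kcal/mol; that takes the difference from +5.2 kcal/mol to +6.2 kcal/mol: a change of 1.0 kcal/mol.

Within the class (64 counted pairs from 51 reactions), signs aside, the median is 6.9 kcal/mol for a reaction energy's shift and 0.6 kcal/mol for a difference's change, and 1.0 kcal/mol bounds the change in eight pairs out of ten; ranking is possible at B3LYP/def2-SVP for 53 pairs: at B3LYP-D3(BJ)/def2-SVP the ranking comes out the same in 49, opposite in none, too close to call in 4; that count includes this pair.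

If the pair is a new one of this class, estimate the difference at B3LYP-D3(BJ)/def2-SVP by the one at B3LYP/def2-SVP; eight times out of ten the two lie within 1.0 kcal/mol; the ranking is kept in 49 of 53 ranked pairs; the 0.6 kcal/mol of a difference compares with 6.9 kcal/mol for a reaction energy on its own: at least double; what is measured is the change of level, not the error of either level.

This pair: a change of 1.0 kcal/mol in the difference, within the 1.0 kcal/mol that covers eight pairs in ten; the ranking is the same both times: the oxazol-2-yl member lies lower at B3LYP/def2-SVP and at B3LYP-D3(BJ)/def2-SVP.

How often such an estimate holds was counted on some computed cases of the class; for further cases it may hold less often.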